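In `COc1ccccc1[N+:2]([CH-:5][CH:7]=[CH2:8])=[CH2:9]>>COc1ccccc1[N:2]1[CH:5]=[CH:7][CH2:8][CH2:9]1` no bonded pair of atoms has to be parted, and the one bond to be made is C9-C8. The step drawn here, read from left to right, is a 1,5-electrocyclisation of a C-vinyl azomethine ylide. The reactant `[CH2:8]=[CH:7][CH-:5][N+:2](=[CH2:9])c1ccccc1OC` is an open chain of five heavy atoms, C9, N2, C5, C7 and C8, with an aryl group on N2. N2 carries the formal positive charge and C5 the formal negative charge. C9 is a methylene end, double-bonded to N2, and C8 is a second methylene end, double-bonded to C7. C5 and C7 each carry one hydrogen. The aryl group is a benzene ring with a methoxy group on the carbon next to the one bound to N2. The product `COc1ccccc1[N:2]1[CH:5]=[CH:7][CH2:8][CH2:9]1` has no formal charges. It holds a five-membered ring with one nitrogen and one carbon-carbon double bond. C9-C8 is the new bond and joins the two methylene ends. N2-C9 drops to a single bond, C7-C8 drops to a single bond, and C5-C7 rises to a double bond. C8 and C9 are the two saturated ring carbons of the product, each with two hydrogens. Both levels are run on one set of geometries, from B3LYP-D3(BJ)/def2-SVP; the energies are electronic, in the gas phase; reaction energies are differences between the reactant and the product, each at its lowest located minimum. This step's reaction energy reads -41.8 kcal/mol at B3LYP-D3(BJ)/def2-SVP and -37.9 kcal/mol at B3LYP-D3(BJ)/def2-TZVP, a shift of +3.9 kcal/mol. In this class, with 124 steps counted, the shift has its median at +2.9 kcal/mol; +2.3 kcal/mol to +3.9 kcal/mol holds eight of ten; this step is among those counted and lies at the upper end of that span. For a further step of this class, the class's rule gives that step's reaction energy at B3LYP-D3(BJ)/def2-TZVP as the one at B3LYP-D3(BJ)/def2-SVP plus 2.9 kcal/mol, with a margin of 1.0 kcal/mol, that span's farthest reach from its median; that margin is on the change of level alone. This step by the rule: -41.8 kcal/mol plus 2.9 kcal/mol comes to -38.9 kcal/mol, against -37.9 kcal/mol at B3LYP-D3(BJ)/def2-TZVP, a gap of 1.0 kcal/mol, inside the margin.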